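`CC(=O)O[C:9]1=[CH:4][CH:6]=[CH:5][C@H:2]1[SiH:1](C)C`

Si1-C5 forms and Si1-C2 breaks, so the silicon changes ring carbon, from C2 to C5, and those are the two bonds made and broken as drawn. The whole reaction, with labels, for when I come back to this: `CC(=O)O[C:9]1=[CH:4][CH:6]=[CH:5][C@H:2]1[SiH:1](C)C>>CC(=O)O[C:9]1=[CH:2][C@H:5]([SiH:1](C)C)[CH:6]=[CH:4]1`. The ring's double bonds change places in the same step: C2-C9 rises to a double bond, C6-C4 rises to a double bond, C5-C6 drops to a single bond and C4-C9 drops to a single bond.

Now the molecules. The reactant `CC(=O)O[C:9]1=[CH:4][CH:6]=[CH:5][C@H:2]1[SiH:1](C)C` is a five-membered all-carbon ring with two ring double bonds, an acetoxy group and a dimethylsilyl group. Going round the ring by labels: C9, C4, C6, C5, C2, then back to C9. C9 carries the acetoxy group through the ester oxygen and has no hydrogen. C4, C6 and C5 each carry one hydrogen. C2 is the saturated ring carbon and a stereocentre, holding one hydrogen and Si1. Si1 itself carries one hydrogen and two methyl groups. So the reacting carbon C2 has the acetoxy-bearing C9 as one ring neighbour, and C5, the carbon that receives the silicon, as the other.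

The product `CC(=O)O[C:9]1=[CH:2][C@H:5]([SiH:1](C)C)[CH:6]=[CH:4]1` has the same ring with the same atoms in the same order. C5 is now the saturated ring carbon and the stereocentre, holding its hydrogen and Si1. C2 keeps its one hydrogen and is now a ring alkene carbon. The acetoxy group stays on C9, and the dimethylsilyl group arrives on C5 intact, with its hydrogen and both methyl groups. In the product, C2 stands between the acetoxy-bearing carbon and the silyl-bearing carbon.

For this reaction's class there is a card, counted over 43 reactions that we computed ourselves; as drawn, each is a [1,5]-sigmatropic shift of a silyl group around a cyclopentadiene ring, and each has a path that joins its two ends; all of them are computed here along the path that moves the silyl group from the saturated ring carbon to the neighbouring ring carbon on the side away from the ring's other group, and start from a 5-(dimethylsilyl)cyclopentadiene with a group at position 1, a 5-silylcyclopentadiene with a group at position 1 or a 5-(trimethylsilyl)cyclopentadiene with a group at position 1. Energies are electronic energies at ωB97M-V/def2-TZVP//B3LYP-D3(BJ)/def2-SVP in the gas phase; a barrier counts from the minimum at the reactant end of the path. The card's barriers have a median of 12.8 kcal/mol; eight of ten lie between 12.3 kcal/mol and 14.3 kcal/mol. How far such an estimate carries, the members show: left out in turn and given the median of the others, they are missed by 0.7 kcal/mol on the mean; for 91% of them the estimate lies within two kcal/mol. Left out in its turn, this reaction is given 12.8 kcal/mol. Computed for this reaction itself, the barrier is 14.4 kcal/mol. Among the card's barriers this one lies at the upper edge of the span that holds eight of ten. At 1.6 kcal/mol too low, the estimate's miss is larger than the card's mean error of 0.7 kcal/mol. At the saddle point, for Si1-C5 the card's middle eight tenths run from 2.14 Å to 2.20 Å, the card's estimate is 2.15 Å, the calculated length 2.22 Å; for Si1-C2 the card's middle eight tenths run from 2.14 Å to 2.19 Å, the card's estimate is 2.16 Å, the calculated length 2.18 Å. As judged by how far its bonds have changed, the saddle point is central.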